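As drawn, the reactant `CC(C)(N[C:4](C)([OH:3])[CH3:2])[CH:6]=[O:9]` carries on C4 a hydroxyl group, a nitrogen and two methyl groups, one of which is C2. The nitrogen links C4 to a quaternary carbon with two methyl groups of its own, and that carbon bears the aldehyde group made of C6 and O9. In the product `CC(C)(N[C:4](C)=[O:3])[CH:6]([OH:9])[CH3:2]` the methyl carbon C2 stands on C6 and the former H3 stands on O9. The whole change is `CC(C)(N[C:4](C)([OH:3])[CH3:2])[CH:6]=[O:9]>>CC(C)(N[C:4](C)=[O:3])[CH:6]([OH:9])[CH3:2]`. Read bond by bond: C2-C6 forms and O9-H3 forms, while C4-C2 breaks and O3-H3 breaks. C4-O3 rises to a double bond, and C6-O9 drops to a single bond. At the transition state the reacting atoms form a ring of six atoms.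

What would one expect from these structures alone? The forecaster reasoned that a migrating methyl carbon would have to sit between C4 and C6 with partial bonds to both, and it reasoned that this would be costly. It therefore expected a very high barrier. The forecaster thought that the move of H3 from O3 toward O9 would come first, because O3 should then push C2 off C4 and C6 should become more receptive to the incoming methyl group. The forecaster judged the reorganisation of the heavy atoms to be the hard part, and it expected a transition state midway along the path. The forecaster pictured a phase of proton transfer and then a methyl shift, that is, a path that would run in two stages through one saddle point.

Two conventions are needed to follow the path. On energies, what follows is electronic energy at B3LYP-D3(BJ)/def2-SVP in the gas phase wherever nothing else is named, with each barrier counted from the minimum at the reactant end of the path. On bonding, the bond orders are of Wiberg's kind, in the IAO basis.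

The place to begin is the reactant end of the path, where the four bonds to C2 and H3 can be inspected one by one. In the calculation, 5% into the stretch of the path in which the bonds change, the electronic energy at B3LYP-D3(BJ)/def2-SVP in the gas phase stands at 25.2 kcal/mol above the minimum at the reactant end of the path; C2-C6 is 2.51 Å long (bond order 0.05), O9-H3 is 1.65 Å long (0.11), C4-C2 is 1.73 Å long (0.90), O3-H3 is 0.97 Å long (0.76).

The next thing to look at is the methyl carbon C2 between its two partners, and H3 between the two oxygen atoms, at the top of the profile. There, 49% into that stretch the energy stands at 53.3 kcal/mol; C2-C6 is 2.22 Å long (bond order 0.39), O9-H3 is 1.42 Å long (0.24), C4-C2 is 2.21 Å long (0.38), O3-H3 is 1.05 Å long (0.61). This point is the saddle point itself: the transition state comes at 49% of the stretch of the path in which the bonds change.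

How high is the climb? The path's own level yields a 53.3 kcal/mol barrier in electronic energy above the minimum at the reactant end of the path at B3LYP-D3(BJ)/def2-SVP in the gas phase. A single-point energy on the same geometries leads to a 59.9 kcal/mol barrier in electronic energy above the minimum at the reactant end of the path at ωB97M-V/def2-TZVP//B3LYP-D3(BJ)/def2-SVP in the gas phase. Set against the computed height, the blind forecast of 58.0 kcal/mol for the barrier in electronic energy above the minimum at the reactant end of the path at B3LYP-D3(BJ)/def2-SVP in the gas phase lies 4.7 kcal/mol over the calculated value.

Where does the saddle point lie in terms of bond change? The blind forecast that the transition state would be central does not hold: judged by how far the bond changes have come, the transition state is early.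

Then comes the question of how the two bonds to H3 behave relative to each other. For these two, along the path O3-H3 and O9-H3 change together. The carbon-carbon bonds can be placed on the same scale: C4-C2 is half changed at 43% of the stretch of the path in which the bonds change, and C2-C6 is half changed at 55% of that stretch. As to the sequence of proton and methyl transfer, the blind forecast that O3-H3 would change before C2-C6 along the path has the numbers leaning against it: the bond orders at the saddle point put C2-C6 ahead, though the lead is not wide enough on every measure for a firm call.

What remains is the form of the path as a whole, and here the forecast that the path would run in two stages does not hold: the path has a single stage.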